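`c1ccc(-c2cccc[c:8]2[N+:1]#[C-:3])cc1>>c1ccc(-c2cccc[c:8]2[C:3]#[N:1])cc1`

`c1ccc(Oc2cccc[c:8]2[N+:1]#[C-:3])cc1>>c1ccc(Oc2cccc[c:8]2[C:3]#[N:1])cc1`

Read from left to right, both reactions drawn here are of one class: each is a rearrangement of an isocyanide to a nitrile.

Same core in both: a benzene ring with an isocyano group on C8, N1 bonded to C8 and C3 at the open end, formal plus on N1, formal minus on C3. Both reactions change the same two bonds: C8-C3 forms and C8-N1 breaks. N1 and C3 stay bonded to each other, triple as drawn on both sides. On the product side the formal charges are gone, C3 is the atom on the ring, and N1 is the terminal atom.

The phenyl member starts from a biphenyl: the ring with C8 is joined directly, through a carbon-carbon bond, to a second benzene ring. The phenoxy member starts from a diaryl ether: the ring with C8 is joined to the second benzene ring through an oxygen atom. That's the one change, phenyl for phenoxy. Note where it sits: on the ring carbon next to C8, ortho to the isocyano group. It is a neighbour of the atom that holds both changing bonds, and its own attachment is untouched in both reactions.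

Products: the phenyl member gives a biphenyl with a cyano group ortho to the ring link; the phenoxy member gives a diaryl ether with a cyano group ortho to the oxygen.

The geometries come from the gas phase for both media; a barrier means, for both members, the height above the reactant at its lowest located minimum; the numbers compared are electronic energies at B3LYP-D3(BJ)/def2-SVP; a gap is called only where it is larger than 1.0 kcal/mol.

The phenyl member comes to a barrier of 42.2 kcal/mol in the gas phase, the phenoxy member to one of 41.0 kcal/mol: the two lie 1.2 kcal/mol apart, and the phenoxy member has the lower barrier.

The phenyl member's barrier stands at 42.7 kcal/mol and the phenoxy member's at 41.0 kcal/mol in a conductor-like polarizable continuum model of acetonitrile: the two lie 1.7 kcal/mol apart, and the phenoxy member has the lower barrier.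

Going from the gas phase to the conductor-like model of acetonitrile, the barrier of the phenyl member moves by +0.5 kcal/mol, that of the phenoxy member by 0.0 kcal/mol: the gap (the phenoxy member's barrier less the phenyl member's) goes from -1.2 kcal/mol to -1.7 kcal/mol and so moves by 0.5 kcal/mol.

For the 134 pairs counted in this class, which 132 reactions make up, a gap moves by 0.2 kcal/mol in the median where a barrier moves by 0.5 kcal/mol (sizes alone), and by 0.4 kcal/mol or less in eight pairs of ten; counted over the 17 pairs whose gap is called in the gas phase: the same order in the conductor-like model of acetonitrile in 9, the other order in none, too close to call in 8; this pair is among those counted.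

When a further pair of the class is taken up, what the gap is in the gas phase serves as the estimate in the conductor-like model of acetonitrile, and eight of ten stay within 0.4 kcal/mol of that; against a gap's 0.2 kcal/mol, a barrier's own median move is 0.5 kcal/mol: twice as much or more; these numbers are on the change of medium alone, not on how true the continuum model is.

This pair's own move of the gap, 0.5 kcal/mol, lies beyond the 0.4 kcal/mol that covers eight cases of ten; the phenoxy member has the lower barrier in the gas phase and in the conductor-like model of acetonitrile alike: the order holds.

How often such an estimate holds was counted on some computed cases of the class; for further cases it may hold less often.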